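Two bonds have to be made in `c1ccc(-[c:1]2[cH:3][cH:5]o[cH:8]2)cc1.FC(F)[CH:7]=[O:6]>>FC(F)[C@@H:7]1[C@H:8]2O[C@H:5]([CH:3]=[C:1]2c2ccccc2)[O:6]1`: C8-C7 and C5-O6. None is drawn as broken. Let us read the rest off the board: C7-O6 drops to a single bond, C1-C3 rises to a double bond, and C8-C1 and C3-C5 each drop to a single bond. C5 and C8 are the two carbons bonded to the oxygen of the five-membered ring, the phenyl group stands on C1, and the difluoromethyl group stands on C7, the carbon of the carbon-oxygen double bond. As drawn, from left to right, this step is a hetero-Diels-Alder reaction of a diene with a heterodienophile. The saddle point we follow is the endo one, and its reacting atoms form a ring of six.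

Now, how high is the barrier of this step? What do we mean by that phrase, when one saddle point can carry several numbers? Which kind of energy do we quote, and from which zero do we count?

We fix a convention before we write anything down: the level is ωB97M-V/def2-TZVP//B3LYP-D3(BJ)/def2-SVP in the gas phase, the energies are given in electronic energy and a barrier is counted from the separated molecules, unless something else is named. In that convention the calculation gives a barrier of 15.2 kcal/mol above the separated molecules, in electronic energy at ωB97M-V/def2-TZVP//B3LYP-D3(BJ)/def2-SVP in the gas phase.

Let us walk through the kinds of energy, one at a time, with the same saddle point in front of us. Our first correction brings a barrier of 17.2 kcal/mol above the separated molecules, in electronic energy with zero-point energy at ωB97M-V/def2-TZVP//B3LYP-D3(BJ)/def2-SVP in the gas phase. The enthalpy of activation is the difference in enthalpy between the saddle point and the starting point, the heat that goes in at constant pressure to reach the saddle point. Then comes a barrier of 16.3 kcal/mol above the separated molecules, in enthalpy at ωB97M-V/def2-TZVP//B3LYP-D3(BJ)/def2-SVP in the gas phase. The next kind brings a barrier of 31.1 kcal/mol above the separated molecules, in free energy (harmonic, 1 atm) at ωB97M-V/def2-TZVP//B3LYP-D3(BJ)/def2-SVP in the gas phase. The treatment of the low modes leads to a barrier of 31.6 kcal/mol above the separated molecules, in free energy (low modes after Grimme, 1 atm) at ωB97M-V/def2-TZVP//B3LYP-D3(BJ)/def2-SVP in the gas phase. A change of standard state gives a barrier of 29.2 kcal/mol above the separated molecules, in free energy (harmonic, 1 M) at ωB97M-V/def2-TZVP//B3LYP-D3(BJ)/def2-SVP in the gas phase. Its partner on the board is a barrier of 29.7 kcal/mol above the separated molecules, in free energy (low modes after Grimme, 1 M) at ωB97M-V/def2-TZVP//B3LYP-D3(BJ)/def2-SVP in the gas phase.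

From where do we count at all? Two partners offer two zeros: the separated molecules, or the complex that they form. Counted from the complex of the two partners the barrier in electronic energy at B3LYP-D3(BJ)/def2-SVP in the gas phase is 8.6 kcal/mol higher than counted from the separated molecules. The depth of the complex is no sharp number here: in a double-zeta basis close partners borrow each other's basis functions, and that lowers both the complex and the transition state by a few kcal/mol against the separated molecules. Now we return to the level of our convention and take the complex as our zero. From there the calculation reports a barrier of 21.2 kcal/mol above the complex of the two partners, in electronic energy at ωB97M-V/def2-TZVP//B3LYP-D3(BJ)/def2-SVP in the gas phase. On this zero the board also carries a barrier of 24.0 kcal/mol above the complex of the two partners, in free energy (low modes after Grimme, 1 atm) at ωB97M-V/def2-TZVP//B3LYP-D3(BJ)/def2-SVP in the gas phase.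

Where does the step lead? The step has a reaction energy that comes to -0.9 kcal/mol between the minima at the two ends of the path, in electronic energy at ωB97M-V/def2-TZVP//B3LYP-D3(BJ)/def2-SVP in the gas phase. We also note a reaction energy that comes to 4.3 kcal/mol between the minima at the two ends of the path, in electronic energy at B3LYP-D3(BJ)/def2-SVP in the gas phase.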